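How high is the barrier that separates these two molecules from their product?

`C(/c1ccccc1)=C\[C@@H]1CCCN(CCC[CH:7]=[CH2:8])C1.[C:5](#[N+:2][O-:1])C1CCCCC1>>c1ccc(cc1)/C=C/[C@@H]1CCCN(C1)CCC[C@@H:7]1[CH2:8][C:5](=[N:2][O:1]1)C1CCCCC1`

In kind, the step is a cycloaddition of a nitrile oxide to a terminal alkene.

Which bonds have to form? The substrate brings C7 and C8, the two carbons of its terminal alkene, and the cyclohexyl nitrile oxide brings the chain C5, N2, O1. As drawn, the new bonds are C8-C5 and C7-O1, and no bond is drawn as broken. C8-C7 turns into a single bond. C5-N2 is drawn triple in the reactant and double in the product. The product holds a new five-membered ring.

What sits on the reacting atoms? C8 is a methylene end. C7 carries one hydrogen and a chain of three methylene groups that runs to the nitrogen of the six-membered ring. C5 carries the cyclohexyl group. In the drawing, N2 bears a positive formal charge and O1 a negative one. The second alkene of the substrate, the one bearing the phenyl group, stands unchanged in the product. The origin of the coordinates and energies is a neural network potential, OrbMol v2. The potential stands in for ωB97M-V/def2-TZVPD. A small network taught on similar steps at the potential's target DFT level corrected both geometries and energies.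

How wide are the two gaps at the saddle point? The optimised structure has C8-C5 at 2.17 Å and C7-O1 at 2.31 Å at the saddle point. Beside these stand C8-C5 measuring 1.50 Å at the product end of the path and C7-O1 measuring 1.45 Å at the product end.

Bonding is the next matter, and here GFN2-xTB provided charges and Wiberg bond orders. How much of each new bond is present at the transition state? The two gaps carry a C8-C5 bond order of 0.27 at the transition state and a C7-O1 bond order of 0.18.

And the bonds inside the partners? Here the computation shows a C8-C7 bond order of 1.68, a C5-N2 bond order of 2.11 and an N2-O1 bond order of 1.35.

Which partner gives electrons? The substrate has given up electron density at the transition state, and the cyclohexyl nitrile oxide has taken up electron density at the saddle point.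

That leaves the energy asked about at the outset. Throughout, the scale is gas-phase electronic energy, from the complex of both partners.

The computation gives a 19.2 kcal/mol barrier. A single arrangement and conformer of the partners was followed, and a lower one may exist.

What separates the two sides of the step in energy? For the whole step there is a reaction energy of -42.2 kcal/mol, between the minima at either end.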